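`O=c1o[cH:3][cH:7][c:5](-c2ccccc2)[cH:2]1.FC(F)(F)[C:6]#[CH:1]>>O=C1O[C@@H:3]2[CH:7]=[C:5](c3ccccc3)[C@H:2]1[C:6](C(F)(F)F)=[CH:1]2`

`O=c1o[cH:3][cH:7][c:5](-c2ccccc2)[cH:2]1.C[C:6]#[CH:1]>>C[C:6]1=[CH:1][C@H:3]2OC(=O)[C@@H:2]1[C:5](c1ccccc1)=[CH:7]2`

The pair shown is made of two reactions of a single class: each time, from left to right as drawn, a Diels-Alder reaction of a 2-pyrone with an alkyne.

The trifluoromethyl member and the methyl member differ in one group, the one on C6: a trifluoromethyl group in the one, a methyl group in the other. On the left-hand side of each reaction stand two molecules. One is the pyrone, a six-membered ring made up of the ring oxygen, the carbonyl carbon, C2, C5, C7 and C3, with a phenyl group on C5. The other is a terminal alkyne, whose triple bond joins C6 to C1, with hydrogen on C1. On the right-hand side stands one molecule, in which two bridgehead carbons, C2 and C3, are linked by three bridges of two atoms each: the carbonyl carbon and the ring oxygen, C5 and C7, and C6 and C1. In both members the right-hand side has two bonds that the left-hand side lacks: C2-C6 forms, and C3-C1 forms. No bond between these atoms is gone. C6-C1, a triple bond on the left, is a double bond on the right. C5-C7 rises to a double bond, C2-C5 drops to a single bond, and C7-C3 drops to a single bond. The changed group stands on C6 on both sides, directly on an atom whose bonds change: on the left it is attached to the alkyne carbon bonded to C1, and on the right to the carbon that carries the new bond to C2 and the double bond to C1.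

Reactants and products keep the structures optimised at B3LYP-D3(BJ)/def2-SVP, at whichever level their energy is computed; for both members the reaction energy is taken between the separate, relaxed molecules of the two sides, right-hand side less left-hand side; lower means more negative or less positive, and a lower member is named only where the two differ by more than 1.0 kcal/mol; only the level changes; the reaction energies stay electronic and in the gas phase.

The reaction energies at B3LYP-D3(BJ)/def2-SVP are -45.3 kcal/mol (the trifluoromethyl member) and -37.5 kcal/mol (the methyl member); the two differ by 7.8 kcal/mol, with the trifluoromethyl member the lower.

Taken at ωB97M-V/def2-TZVP, the reaction energy is -46.4 kcal/mol in the trifluoromethyl member's case and -39.0 kcal/mol in the methyl member's: a difference of 7.4 kcal/mol, and the trifluoromethyl member lies lower.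

The methyl member's reaction energy less the trifluoromethyl member's equals the energy of an exchange on paper, in which the methyl member's reaction runs forwards and the trifluoromethyl member's backwards.

As the level changes, the trifluoromethyl member's reaction energy shifts by -1.1 kcal/mol, the methyl member's by -1.5 kcal/mol: the difference goes from +7.8 kcal/mol to +7.4 kcal/mol, a change of 0.4 kcal/mol.

Within the class (550 counted pairs from 320 reactions), signs aside, the median is 2.0 kcal/mol for a reaction energy's shift and 0.4 kcal/mol for a difference's change, and 0.9 kcal/mol bounds the change in eight pairs out of ten; ranking is possible at B3LYP-D3(BJ)/def2-SVP for 430 pairs: at ωB97M-V/def2-TZVP the ranking comes out the same in 405, opposite in none, too close to call in 25; the pairs counted for the class include this pair.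

On a further pair from this class, the difference at ωB97M-V/def2-TZVP can be put equal to the one at B3LYP-D3(BJ)/def2-SVP, a rule that is off by 0.9 kcal/mol or less eight times out of ten; the ranking is kept in 405 of 430 ranked pairs; for a single reaction energy the median shift is 2.0 kcal/mol: at least twice a difference's 0.4 kcal/mol; the 0.9 kcal/mol reflects how the differences scatter, not how accurate either level is.

In this pair the difference changes by 0.4 kcal/mol, within the rule's 0.9 kcal/mol; the ranking is the same both times: the trifluoromethyl member lies lower at B3LYP-D3(BJ)/def2-SVP and at ωB97M-V/def2-TZVP.

How often such an estimate holds was counted on some computed cases of the class; for further cases it may hold less often.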